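What happens to the atoms in `C/[CH:3]=[C:2](C)/[CH:1]=[N:5]/N>>C[CH:3]1[N:5](N)[CH:1]=[C:2]1C`, and how firmly can I take the barrier of that step?

Look first at what the drawing puts on the reacting atoms. C3 carries a methyl group and a hydrogen, C2 carries a methyl group, C1 carries a hydrogen, and N5 carries an amino group. These four atoms are the ones this step works on. What is called its class here: steps of two public data sets, computed anew, whose bonds form, break and change in order between the same elements and in the same pattern as this one's.

Now read the reactant along its chain. It is an open chain with no ring, and it has two double bonds as drawn, C3=C2 and C1=N5, joined through the single bond between C2 and C1. The four atoms therefore stand in a row, C3, C2, C1, N5, and the amino nitrogen hangs on the end of that row, bonded to N5. No atom on either side has a formal charge.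

C3 and N5 stand at the two ends of the row and share no bond in the reactant. In this step C3-N5 forms, and it is the one new bond; nothing breaks. C2-C3 drops to a single bond. C2-C1 rises to a double bond. C1-N5 drops to a single bond. At the saddle point the reacting atoms form a ring of four atoms.

The product has a ring of four atoms as drawn, three carbons and one nitrogen, with one carbon-carbon double bond in it. The ring nitrogen N5 now bears the amino group and two ring carbons, and C3 is a ring carbon bearing its methyl group and a hydrogen.

Electronic energies in the gas phase, barriers from the minimum at the reactant end of the path; both levels on geometries from B3LYP-D3(BJ)/def2-SVP. Between M06-2X/def2-TZVP and ωB97M-V/def2-TZVP this step's barrier moves by -1.3 kcal/mol: from 42.6 kcal/mol to 41.3 kcal/mol. The class's own record, 261 steps computed alike: a median move of -1.6 kcal/mol, eight of ten from -2.2 kcal/mol to -1.2 kcal/mol: this step lies inside that span. In eight of ten or more of these steps the class's median, added to the barrier at M06-2X/def2-TZVP, gave the barrier at ωB97M-V/def2-TZVP to within 0.6 kcal/mol: on a next step of the class computed alike allow for that much. On this step itself 42.6 kcal/mol with the median added gives 41.0 kcal/mol, 0.3 kcal/mol from the 41.3 kcal/mol at ωB97M-V/def2-TZVP: within that allowance; taken as it is, the barrier at M06-2X/def2-TZVP misses that at ωB97M-V/def2-TZVP by 1.3 kcal/mol; this step is itself among the 261 steps counted.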